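In `C[C@H:5]1[CH:9]=[C:1](c2cccc([N+](=O)[O-])c2)[CH2:2][C:7]1=[O:4]>>C/[CH:5]=[CH:9]/[C:1](c1cccc([N+](=O)[O-])c1)=[CH2:2].[C-:7]#[O+:4]`, the bonds to be broken are C5-C7 and C2-C7, and no bond is made between atoms that were apart. The remaining changes are changes of order, at C5-C9, C1-C2, C9-C1 and C7-O4.

As drawn, from left to right, this step is a cheletropic loss of carbon monoxide from a cyclic ketone to a diene.

What is the starting molecule? The reactant `C[C@H:5]1[CH:9]=[C:1](c2cccc([N+](=O)[O-])c2)[CH2:2][C:7]1=[O:4]` is a five-membered ring of C5, C9, C1, C2 and C7. C7 is the carbonyl carbon, doubly bonded to O4, and its two ring neighbours are C5 and C2. C9-C1 is the one carbon-carbon double bond of that ring, and C5 and C2 each stand between it and C7.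

What sits on the reacting atoms? C5 bears a methyl group and one hydrogen, and it is a stereocentre as drawn. C9 bears one hydrogen. C1 bears a phenyl ring with a nitro group in the meta position. C2 is a methylene carbon with two hydrogens. C7 and O4 carry no further group.

What leaves the ring? With C5-C7 and C2-C7 broken, C7 and O4 depart as one unit, carbon monoxide `[C-:7]#[O+:4]`. Here C7-O4 is a triple bond, with a formal negative charge on C7 and a formal positive charge on O4.

What stays behind? The diene `[CH2:2]=[C:1](/[CH:9]=[CH:5]/C)c1cccc([N+](=O)[O-])c1` is an open chain of C5, C9, C1 and C2, and the five-membered ring is gone. C5-C9 rises to a double bond, drawn trans, with the methyl group on C5 across from C1. C1-C2 rises to a double bond, and C2 is now a methylene end. C9-C1 drops to a single bond. C5 is no longer a stereocentre.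

Both barriers count from the reactant at its lowest located minimum, at B3LYP-D3(BJ)/def2-SVP in the gas phase, with geometries and harmonic frequencies of that level; in this class one molecule passes through the saddle point. Zero-point energy is what a molecule's vibrations keep at absolute zero; a barrier takes in its change from starting point to saddle point. 52.6 kcal/mol in electronic energy, 49.9 kcal/mol with zero-point energy: a correction of -2.7 kcal/mol. 383 reactions of the class are counted: their median correction is -2.5 kcal/mol, and four of five run from -2.8 kcal/mol to -2.3 kcal/mol. A margin of 0.3 kcal/mol around the electronic barrier less 2.5 kcal/mol took in at least four in five of these reactions: keep it for a further reaction. What the median correction gives here, 50.1 kcal/mol, misses the computed 49.9 kcal/mol by 0.2 kcal/mol: inside the margin.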